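Read as drawn, the acceptor `C[C:2](N)=[O:6]` carries a methyl group and an amino group on its carbonyl carbon C2, and C2 is doubly bonded to O6. The other partner, `[NH2:1][NH2:3]`, is two amino groups joined through N1 and N3, each nitrogen holding two hydrogen atoms. The products are `C[CH:2](N)[OH:6]` and `[H]/[N:1]=[N:3]\[H]`. Two hydrogen atoms therefore change owner. C2-H3 forms and N3-H3 breaks. O6-H1 forms and N1-H1 breaks. In the drawn structures C2-O6 drops to a single bond, and N3-N1 rises to a double bond. The six reacting atoms C2, O6, H1, N1, N3 and H3 close a ring at the transition state.

What would one expect from these structures alone? The forecaster reasoned that the two transfers differ in character. It thought that H1 would travel as a proton toward a lone pair on O6, made more basic by the amino group on C2, and that this transfer should be the easy one. The forecaster argued that H3 would have to carry its electron pair to a carbon already supplied with electron density by that same amino group, so that this transfer should be the hard one. The N1-H1 bond was therefore expected to change before O6-H1. The forecaster pictured a path through a single transition state that would nevertheless show two distinguishable stages. It expected a late transition state, since the forecaster judged the step to be uphill and its hydride-like component difficult. For two neutral partners with no catalytic help, the forecaster expected a high barrier.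

Two conventions are needed to follow the path from the reactant end: the level is B3LYP-D3(BJ)/def2-SVP in the gas phase and the energies are given in electronic energy, unless something else is named; a barrier is counted from the complex of the two partners, and bond orders are Wiberg bond orders in the IAO basis. The place to look near the start is the pair of contacts from the nitrogen-bound hydrogen atoms to C2 and O6, set against the two bonds that still hold those atoms: 3% into the stretch of the path in which the bonds change, the electronic energy at B3LYP-D3(BJ)/def2-SVP in the gas phase stands at 26.7 kcal/mol above the complex of the two partners; C2-H3 is 1.80 Å long (bond order 0.06), O6-H1 is 1.65 Å long (0.09), N3-H3 is 1.02 Å long (0.87), N1-H1 is 1.03 Å long (0.83).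

The next thing to ask is where along this stretch the top of the climb lies, and the calculation says that the transition state comes at 44% of the stretch of the path in which the bonds change. On that position, the blind forecast that the transition state would be late does not hold: judged by how far the bond changes have come, the transition state is central. For the height of this point the calculation gives a barrier of 59.2 kcal/mol in electronic energy above the complex of the two partners at B3LYP-D3(BJ)/def2-SVP in the gas phase. On the same geometries, the second treatment gives a barrier of 67.5 kcal/mol in electronic energy above the complex of the two partners at ωB97M-V/def2-TZVP//B3LYP-D3(BJ)/def2-SVP in the gas phase. Against the path's own value, the blind forecast of 45.0 kcal/mol for the barrier in electronic energy above the complex of the two partners at B3LYP-D3(BJ)/def2-SVP in the gas phase came out 14.2 kcal/mol too low.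

Do the two new bonds to hydrogen develop one by one? According to the calculation, along the path O6-H1 and C2-H3 change together. On the shape of the path, the blind forecast that the path would run in two stages does not hold: the path has a single stage. On the sequence within the transfer of H1, the forecast that N1-H1 would change before O6-H1 along the path stays open: the calculation does not settle it.

Beyond the top, attention turns to the same four distances on the product side, where the hydrogen atoms can be placed relative to their new and old partners: 75% into the stretch of the path in which the bonds change, the electronic energy at B3LYP-D3(BJ)/def2-SVP in the gas phase stands at 50.9 kcal/mol above the complex of the two partners; C2-H3 is 1.10 Å long (bond order 0.80), O6-H1 is 0.98 Å long (0.74), N3-H3 is 1.65 Å long (0.12), N1-H1 is 1.68 Å long (0.13).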